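`C[C:3](C)=[CH2:1].N[N:9](O)[CH:6]=O`

C3-C6, C1-N9, N9-C6 and C3-C1 are the bonds at stake in `C[C:3](C)=[CH2:1].N[N:9](O)[CH:6]=O>>C[C:3](C)([CH:6]=O)[CH2:1][N:9](N)O`. In this step a carbon-carbon bond forms, a carbon-nitrogen bond forms, a carbon-nitrogen bond breaks and a carbon-carbon double bond becomes a single bond; the steps of its class, steps that start from two molecules, taken from a public data set and computed anew, all share this pattern of bonds between the same elements. Of a structure only the changing bonds, and which of them have an atom in common, decide on membership; 10 non-hydrogen atoms is the largest member's size. One reactant, `[CH2:1]=[C:3](C)C`, is isobutene: C3 carries two methyl groups and is double-bonded to C1, a methylene end with two hydrogens. The other reactant, `N[N:9](O)[CH:6]=O`, is a small hydrazine derivative built around N9, which carries an amino group, a hydroxy group and the formyl carbon C6. C6 bears one hydrogen and a doubly bonded oxygen. On the alkene, C3-C6 forms at the carbon with the two methyl groups, C1-N9 forms at the methylene end, and C3-C1 drops to a single bond. In the partner, N9-C6 breaks, which parts the formyl carbon from N9. At the saddle point the reacting atoms C1, C3, C6 and N9 form a ring of four atoms. In the product, `C[C:3](C)([CH:6]=O)[CH2:1][N:9](N)O`, C3 has four carbon neighbours: the two methyl groups, C1 and the formyl carbon C6. C1 is now a methylene group bonded to N9, and N9 bears C1 where it bore C6. Measured from the separated molecules, the two barriers share one level, B3LYP-D3(BJ)/def2-SVP, which also gave geometries and harmonic frequencies; each gas counts as ideal, 1 atm, 298.15 K; in this class two molecules meet at the saddle point. From electronic to Gibbs free energy a barrier adds three changes: zero-point energy, thermal enthalpy, and entropy times minus the temperature. In electronic energy the barrier is 43.9 kcal/mol, in free energy 57.0 kcal/mol: this step's correction comes to +13.1 kcal/mol. Taken alone the entropy term amounts to +13.3 kcal/mol; joining two freely moving molecules into one unit at the saddle point trades translation and rotation for vibration. 210 steps counted for the class: a median correction of +14.1 kcal/mol, four in five between +12.6 kcal/mol and +15.5 kcal/mol; this step's correction lies inside that range. An estimate for a further step of the class: its electronic barrier and 14.1 kcal/mol on top, give or take 1.5 kcal/mol; at least four counted steps in five bear that out. Applied here the rule yields 58.0 kcal/mol, the calculation 57.0 kcal/mol; that leaves 1.0 kcal/mol, which is inside the margin.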